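What can be read off the drawing alone? The reactant `[CH3:9][N+:8](=[O:3])[O-:1]` carries a methyl group, C9, on a nitrogen, N8, that bears a formal positive charge. N8 has two oxygen neighbours: O3, drawn with a double bond, and O1, drawn with a single bond and a formal negative charge. In the product `[CH3:9][O:1][N:8]=[O:3]` the methyl carbon sits on O1, and both formal charges are gone. Written with labels, the step is `[O:3]=[N+:8]([O-:1])[CH3:9]>>[O:3]=[N:8][O:1][CH3:9]`.

Which bonds have to change? C9-N8 breaks and C9-O1 forms. O1 and N8 are bonded to each other on both sides, so the three reacting atoms C9, N8 and O1 make a ring of three atoms at the saddle point. Nothing else is attached to the reacting atoms apart from the three hydrogens on C9 and the oxygen O3 on N8.

What would one say without any number? The forecaster pictured the methyl carbon bridging nitrogen and oxygen in a tight ring. It reasoned that neither the methyl group nor the spectator oxygen would offer any help to the shift. The forecaster thought that the framework would have to bend severely, and that the old bond would weaken before the new one gained strength. A high barrier was therefore expected. The forecaster assumed a symmetric bridge, so the two distances to carbon should be equal and both stretched. It judged the breaking and the forming bond to be of similar strength, so neither was expected to be further along than the other.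

How long are the two bonds to carbon at the saddle point? The calculation gives 2.03 Å for C9-O1 and 1.98 Å for C9-N8 at the transition state. On the forming bond: the forecast of 1.95 Å for C9-O1 was 0.08 Å too short, which counts as a hit. On the breaking bond: the forecast of 1.95 Å for C9-N8 was 0.03 Å too short, which counts as a hit.

Distances alone do not say how much bonding is left. What has to be known next is the bond order, and what that word means here: the bond orders are of Wiberg's kind, in the IAO basis and the charges are IAO charges, at B3LYP-D3(BJ)/def2-SVP on the data set's geometries. The calculation gives a bond order of 0.39 for C9-N8 at the transition state and a bond order of 0.33 for C9-O1. How far has each bond come between the reactant's picture and the product's? On the shares of change: C9-N8 has made 58% of its change in bond order at the transition state, and C9-O1 has made 31% of its change in bond order. On the two changing bonds: the blind forecast that the two bonds would be equally far along at the transition state does not hold: at the transition state, C9-N8 is further along than C9-O1. The calculation also gives a synchronicity of 0.69 at the transition state. Where does the saddle point stand between the two sides? On average, the two forming and breaking bonds have made 44% of their change in bond order on average at the transition state, and the transition state is central.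

What of the two nitrogen-oxygen bonds, which the drawing shows as one single and one double? The calculation finds a bond order of 1.38 for O1-N8 at the transition state and a bond order of 1.66 for N8-O3. Does the bridging carbon carry charge? The calculation puts a charge of -0.20 e on C9, beside a charge of -0.38 e on O1 and a charge of 0.32 e on N8.

Only now the energies, and a sceptic asks for the convention before any of them: the level is B3LYP-D3/TZVP in the gas phase and the energies are given in electronic energy, unless something else is named; a barrier is counted from the reactant as the data set optimised it on its own. Bond orders and charges are ours, at B3LYP-D3(BJ)/def2-SVP on the geometries of the RGD1 data set; the energies are that set's own, at B3LYP-D3/TZVP; the set assigned the saddle point to this reaction with a trained classifier, and it reports no path followed from it at a DFT level. How high is the climb? The calculation gives a barrier in electronic energy at B3LYP-D3/TZVP in the gas phase (above the reactant as the data set optimised it on its own) that comes to 67.5 kcal/mol. On the barrier: the blind forecast of 58.0 kcal/mol for the barrier in electronic energy at B3LYP-D3/TZVP in the gas phase (above the reactant as the data set optimised it on its own) was 9.5 kcal/mol too low. How do the two sides compare? The calculation gives a reaction energy in electronic energy at B3LYP-D3/TZVP in the gas phase (between the molecules of the two sides, each as the data set optimised it on its own) that comes to 3.1 kcal/mol. For the way back the calculation gives a reverse barrier of 64.4 kcal/mol in electronic energy at B3LYP-D3/TZVP in the gas phase (above the product as the data set optimised it on its own).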